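I start with the drawing. The ethoxy member is `Br[C:9]([CH:3]=[CH2:2])=[CH2:4].CCOC[CH:8]=[O:7]>>CCOC[C@H:8]1[CH2:4][C:9](Br)=[CH:3][CH2:2][O:7]1`. The diene is `[CH2:2]=[CH:3][C:9](=[CH2:4])Br`, with bromine on C9. The aldehyde here is `CCOC[CH:8]=[O:7]`, and the benzyl member replaces it with `[O:7]=[CH:8]CCc1ccccc1`. The diene stays the same. Two bonds form, C4-C8 and C2-O7, and they close a six-membered ring. C8-O7 drops to a single bond. C4-C9 and C3-C2 drop to single bonds, and C9-C3 rises to a double bond. Bromine stays on C9.

Now I locate the change. It sits on C8, an atom that gains a bond. In both members C8 carries a methylene. In the ethoxy member the next atom along that chain is an ether oxygen. In the benzyl member the next atom is a second methylene, and then comes a phenyl ring.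

The forecaster reasoned that the electrophilic strength of the carbonyl would decide the barrier. It thought that the chain of the benzyl member would act as an ordinary alkyl group. The forecaster expected the ether oxygen to pull on the carbonyl and make C8 more positive. The forecaster judged that size would decide nothing, since both groups attach through a methylene. It concluded that the ethoxy member would have the lower barrier, and that an alkoxy group beside an aldehyde would set the gap.

Now the energies. The level is ωB97M-V/def2-TZVP//B3LYP-D3(BJ)/def2-SVP in the gas phase, the energies are given in electronic energy and a barrier is counted from the separated molecules, unless something else is named. The members are compared by their exo transition states, and the endo ones are left out. The order of the two members comes next. The blind forecast that the ethoxy member would have the lower barrier holds: the barrier in electronic energy above the separated molecules at ωB97M-V/def2-TZVP//B3LYP-D3(BJ)/def2-SVP in the gas phase for the benzyl member, 26.9 kcal/mol, is higher than that for the ethoxy member, 23.9 kcal/mol. The blind forecast of 2.0 kcal/mol for the gap by which the ethoxy member would lie below the other, both barriers taken in electronic energy above the separated molecules at ωB97M-V/def2-TZVP//B3LYP-D3(BJ)/def2-SVP in the gas phase, came out 1.0 kcal/mol too small, which counts as a hit. My working statement for the pair: the barrier in electronic energy above the separated molecules at ωB97M-V/def2-TZVP//B3LYP-D3(BJ)/def2-SVP in the gas phase of the ethoxy member lies 3.0 kcal/mol below that of the benzyl member.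

I turn to the transition states. The group stands on C8. The bond to ask about now is C4-C8. C4-C8 at the transition state of the ethoxy member, 2.04 Å, is shorter than that bond at the transition state of the benzyl member, 2.08 Å. Then I go to the other forming bond, at the oxygen end of the carbonyl. C2-O7 at the transition state of the ethoxy member, 2.06 Å, is longer than that bond at the transition state of the benzyl member, 2.02 Å.

Next I want each bond's progress along the path. Here by bond order is meant the Wiberg bond order in the IAO basis, at B3LYP-D3(BJ)/def2-SVP. The two members are about the same in the share of its change in bond order that C4-C8 has made and the share of its change in bond order that C2-O7 has made, all at the transition state. For the place of the saddle point on the path, the transition state is central in both members.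

I still need to see where the step ends. The reaction energy in electronic energy between the separate, relaxed molecules of the two sides at ωB97M-V/def2-TZVP//B3LYP-D3(BJ)/def2-SVP in the gas phase for the benzyl member, -30.0 kcal/mol, and that for the ethoxy member, -29.9 kcal/mol, are about the same.

I also look at the barriers with the method that made the geometries. The barrier in electronic energy above the separated molecules at B3LYP-D3(BJ)/def2-SVP in the gas phase for the ethoxy member, 17.9 kcal/mol, is lower than that for the benzyl member, 21.2 kcal/mol.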